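Given the step `CC(C)(N)[N:6]=[C:8]=O.C=[CH2:4]>>C=[CH:4][C:8](=O)[NH:6]C(C)(C)N`, how far apart do its two barriers at one saddle point stand, which way does the correction run, and what margin does a further step of its class call for? The bonds change in a ring of four atoms at the saddle point: C4, H4, N6 and C8. The steps of one class all share one pattern of changing bonds between the same elements; in this step a carbon-carbon bond forms, a hydrogen-nitrogen bond forms, a carbon-hydrogen bond breaks and a carbon-nitrogen double bond becomes a single bond; the members are steps that start from two molecules, taken from a public data set and computed anew. Membership goes by the changing bonds and by which of them share an atom, not by what else the molecules bear; the largest member has 10 non-hydrogen atoms. One reactant is an isocyanate. Its nitrogen N6 is doubly bonded to C8 and singly bonded to a saturated carbon that bears two methyl groups and an amino group. C8 carries no hydrogen: its partners are N6 and a doubly bonded oxygen. The other reactant is ethene, two carbons joined by a double bond with two hydrogens on each; C4 is one of these carbons and H4 is one of the hydrogens on it. C8-C4 forms and joins the ethene carbon to the isocyanate carbon. C4-H4 breaks and N6-H4 forms, which puts H4 on the nitrogen. N6-C8 drops to a single bond. The product is an amide: C8 now bears C4, and N6 bears the former H4, while C4, with one hydrogen, is the inner carbon of a vinyl group on C8. Measured from the separated molecules, the two barriers share one level, B3LYP-D3(BJ)/def2-SVP, which also gave geometries and harmonic frequencies; each gas counts as ideal, 1 atm, 298.15 K; in this class two molecules meet at the saddle point. A free energy of activation holds more than the electronic barrier: the changes in zero-point energy and thermal enthalpy, and the entropy change times minus the temperature. This step has an electronic barrier of 57.4 kcal/mol; in free energy it stands at 67.4 kcal/mol: a correction of +10.0 kcal/mol. Two molecules become one unit at the saddle point, so free motion turns into vibration: the entropy term alone comes to +12.4 kcal/mol. Over 75 counted steps of the class: a median correction of +9.0 kcal/mol, +7.4 kcal/mol to +11.2 kcal/mol for four in five; this step's correction lies inside that range. With 9.0 kcal/mol added, the electronic barrier met the barrier in free energy within 2.2 kcal/mol in at least four of five counted steps; the same serves for a further step of the class. The rule's answer for this step is 66.4 kcal/mol, the calculated barrier 67.4 kcal/mol; they part by 1.0 kcal/mol: inside the margin.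

How often such an estimate holds was counted on some computed cases of the class; for further cases it may hold less often.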